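I start from the drawing: `C[CH2:5][C:4](C)(O)[C:2](C)(C)[NH:6]N>>C[C:4](O)=[C:2](C)C.C[CH2:5][NH:6]N`. C4 carries a hydroxyl group, a methyl group and an ethyl group, whose methylene end is C5. Its neighbour C2 carries two methyl groups and the nitrogen N6. N6 in turn carries a second nitrogen.

Now I list what has to change. C5-N6 forms. C4-C5 breaks. C2-N6 breaks. C4-C2 rises to a double bond. So the ethyl group moves from C4 to N6, and N6 leaves C2. The reacting atoms C5, C4, C2 and N6 form a ring of four atoms at the transition state.

That leaves me with open questions. How long are the three bonds at the saddle point? Do the two bonds at N6 change in step? How high is the pass?

I begin with the starting geometry. The reactant has C4-C5 measuring 1.54 Å at the reactant end of the path and C2-N6 measuring 1.47 Å. The saddle point has C5-N6 at 1.97 Å and C4-C5 at 2.53 Å and C2-N6 at 1.51 Å at the transition state.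

Lengths alone leave me short of a measure of progress, so I turn to bond orders. Charges are IAO charges and bond orders are Wiberg bond orders in the IAO basis. How far has the ethyl group travelled? C4-C5 stands at 65% of its change in bond order at the transition state, and C5-N6 stands at 46% of its change in bond order. And the bond that N6 must give up? C2-N6 stands at 8% of its change in bond order. Now I settle the sequence. Along the path C5-N6 changes before C2-N6, and along the path C2-N6 lags behind C4-C5. The path runs in two stages through a single transition state, with no minimum between them.

What happens at C4 as the ethyl group departs? I compare its two charges: the reactant has 0.23 e on C4 at the reactant end of the path, and the saddle point has -0.07 e on C4 at the transition state.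

Where does this point lie between the two ends? On average the three forming and breaking bonds stand at 40% of their change in bond order, and this is an early transition state.

Now the energy. Barriers are counted from the minimum at the reactant end of the path; unless something else is named they are given in electronic energy, in the gas phase, at B3LYP-D3(BJ)/def2-SVP. For the climb, the calculation gives a barrier in electronic energy above the minimum at the reactant end of the path at B3LYP-D3(BJ)/def2-SVP in the gas phase that comes to 96.8 kcal/mol. Where does the step end? The path closes with a 14.7 kcal/mol reaction energy in electronic energy between the minima at the two ends of the path at B3LYP-D3(BJ)/def2-SVP in the gas phase.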